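Let us put the two molecules on the board and read them as drawn. The first is `C/[CH:5]=[CH:2]\N`: a carbon-carbon double bond between C5 and C2, with a methyl group on C5 and an amino group on C2. The second is `C[C:3](=O)[O:6]O`: C3 is a carbonyl carbon that carries a methyl group and the oxygen O6, and O6 in turn is bonded to a hydroxyl oxygen. The product is `C[C:3](=O)[CH:5](C)[CH:2](N)[O:6]O`. Comparing the drawings, we see what must happen. C3-C5 forms. O6-C2 forms. C3-O6 breaks. C2-C5 drops to a single bond. The four reacting atoms, C3, C5, C2 and O6, make a ring of four at the transition state.

What would someone say who has only these drawings? The forecaster reasoned that the amino group on C2 pushes electron density toward C5, so that C5 would be the nucleophilic carbon. It reasoned that C3 would serve as the electrophile and that C3-O6 would be let go once C3 has become tetrahedral. The forecaster therefore expected C3-C5 to change before C3-O6. It pictured a single transition state but a path in two stages, with the oxygen transfer expected in the second of them. The transition state should then sit at the stage of carbon-carbon bonding, which the forecaster judged to be central on the whole coordinate. For the barrier, the forecaster argued that charge separation without solvent should cost energy and that the amino group should soften this cost.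

Now we walk along the computed path. Two conventions go on the board beforehand. For the energies, barriers are counted from the complex of the two partners; unless something else is named they are given in electronic energy, in the gas phase, at B3LYP-D3(BJ)/def2-SVP. For the bonds, by bond order is meant the Wiberg bond order in the IAO basis.

We begin at the reactant end and look at where the four ring atoms stand: at 1% of the stretch of the path in which the bonds change the electronic energy at B3LYP-D3(BJ)/def2-SVP in the gas phase is 12.9 kcal/mol above the complex of the two partners, with C3-C5 at 2.38 Å (bond order 0.10), O6-C2 at 2.56 Å (0.01), C3-O6 at 1.38 Å (1.01).

Next we ask where the top of the path is. The transition state lies at 38% of the stretch of the path in which the bonds change. On its place among the bond changes, the blind forecast that the transition state would be central holds: judged by how far the bond changes have come, the transition state is central.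

How high is that top? At the saddle point the calculation finds a barrier in electronic energy above the complex of the two partners at B3LYP-D3(BJ)/def2-SVP in the gas phase that comes to 34.7 kcal/mol. A single-point energy on the same geometry yields a barrier in electronic energy above the complex of the two partners at ωB97M-V/def2-TZVP//B3LYP-D3(BJ)/def2-SVP in the gas phase that comes to 36.4 kcal/mol. Set against these figures, the blind forecast of 28.0 kcal/mol for the barrier in electronic energy above the complex of the two partners at B3LYP-D3(BJ)/def2-SVP in the gas phase lies 6.7 kcal/mol under the calculated value.

Which of the bonds at C3 moves when? Here we follow each bond to the middle of its own change. C3-C5 reaches half of its change at 26% of the stretch of the path in which the bonds change. C3-O6 reaches half of its change at 46% of that stretch. Turning to the sequence: the blind forecast that C3-C5 would change before C3-O6 along the path holds: along the path C3-O6 lags behind C3-C5. The remaining new bond has its own mark, for O6-C2 reaches half of its change at 57% of the stretch of the path in which the bonds change.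

Does the path show separate stages? The blind forecast that the path would run in two stages does not hold: the path has a single stage.

Finally we go to the product end and look at the same three distances once again: at 99% of the stretch of the path in which the bonds change the electronic energy at B3LYP-D3(BJ)/def2-SVP in the gas phase is 3.3 kcal/mol above the complex of the two partners, with C3-C5 at 1.53 Å (bond order 0.95), O6-C2 at 1.48 Å (0.85), C3-O6 at 2.32 Å (0.06).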